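Question: which bonds change in this step, and how high is its barrier? In the reaction as drawn, `N#C[C:4]1=[CH:1]CC[CH:2]=[CH:9]1.[CH2:5]=[O:6]>>N#C[C:4]1=[CH:9][C@H:2]2CC[C@@H:1]1[CH2:5][O:6]2`, a cyano group sits on C4, and C4 stands next to the reacting carbon C1. As drawn, from left to right, this step is a hetero-Diels-Alder reaction of a diene with a heterodienophile.

The diene is `N#C[C:4]1=[CH:1]CC[CH:2]=[CH:9]1`, a six-membered carbon ring whose two double bonds are C1-C4 and C9-C2, joined through the single bond C4-C9. The diene chain runs C1, C4, C9, C2, and its two ends, C1 and C2, are the reacting carbons. Each end bears one hydrogen and one ring methylene carbon, and these two methylene carbons are bonded to each other. The inner carbon C9 bears one hydrogen, while the inner carbon C4 bears the cyano group. The cyano group therefore stands on the C1 side of the chain. The heterodienophile is `[CH2:5]=[O:6]`, formaldehyde, in which the methylene carbon C5 is double-bonded to the oxygen O6.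

Two bonds form: C1-C5 joins one end of the diene to the carbon of formaldehyde, and C2-O6 joins the other end to its oxygen. C1-C4 drops to a single bond, as do C9-C2 and C5-O6, and C4-C9 rises to a double bond. The product is `N#C[C:4]1=[CH:9][C@H:2]2CC[C@@H:1]1[CH2:5][O:6]2`. Its new six-membered ring contains the oxygen and the two new bonds, and the old two-methylene link spans that ring. C1 now bears C5, C2 now bears O6, and the cyano group stands on a ring double bond.

Counted from the separated molecules: electronic energies, gas phase, geometries from B3LYP-D3(BJ)/def2-SVP throughout. At M06-2X/def2-TZVP this step's barrier is 21.4 kcal/mol, at ωB97M-V/def2-TZVP 21.5 kcal/mol: a move by +0.1 kcal/mol. In its class, 638 steps computed alike, the same change comes to -0.2 kcal/mol in the median and to between -1.2 kcal/mol and +0.8 kcal/mol in eight of ten: this step lies inside that span. Between M06-2X/def2-TZVP and ωB97M-V/def2-TZVP the class's median move is small, -0.2 kcal/mol: on a next step of this class computed alike it is the allowance that counts: 1.0 kcal/mol around the barrier at M06-2X/def2-TZVP with the median added, as in eight of ten or more of these steps. For this step too the sum came within the allowance: 21.2 kcal/mol, 0.3 kcal/mol from its barrier at ωB97M-V/def2-TZVP.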